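Which bonds change when the two partners join in `[CH2:1]=[S+:8][O-:4].C1C[CH:7]=[CH:2]C1>>C1C[C@H:7]2[CH2:1][S:8][O:4][C@H:2]2C1`, and how high is the barrier?

Two new bonds have to be made, C1-C7 and O4-C2, and nothing has to break outright. Start with the left partner, `[CH2:1]=[S+:8][O-:4]`. Its chain runs C1, S8, O4: C1 is a methylene end, double-bonded to S8, and S8 is singly bonded to O4. S8 carries a formal positive charge and O4 a formal negative one. The right partner, `C1C[CH:7]=[CH:2]C1`, is a ring of five carbons with one double bond, between C7 and C2. The other three ring carbons are methylene groups. C1 and O4 are the two ends of the chain, and C7 and C2 are the two carbons of the double bond, so each end of the chain has one ring carbon to bond to: C1 pairs with C7, and O4 pairs with C2.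

Now read the product, `C1C[C@H:7]2[CH2:1][S:8][O:4][C@H:2]2C1`. C1-C7 forms, and O4-C2 forms. C1-S8 drops to a single bond, and C7-C2 drops to a single bond. S8 keeps both of its neighbours, C1 and O4, and stands with no formal charge. O4 is now bonded to S8 and to C2. The product has two rings sharing C7 and C2: the original carbon ring, and a new ring of C7, C1, S8, O4 and C2. Both C7 and C2 are drawn as stereocentres, each with one hydrogen.

This is a single step with a single saddle point. At that saddle point the reacting atoms form a ring of five atoms, and its shape is endo. What remains is the height of the barrier, and how far that height differs from one calculation to the next.

Each number in a solvent rests on single points at the gas-phase geometries, in electronic energy at B3LYP-D3(BJ)/def2-SVP, and is set against the gas phase; the barrier is counted from the complex of the two partners; up to 0.5 kcal/mol counts as about the same. For this saddle point the calculation finds a barrier of 14.2 kcal/mol in the gas phase. For acetonitrile, the conductor-like model raises the barrier by 0.6 kcal/mol; SMD leaves it unchanged to the tenth of a kcal/mol: the second counts as about the same as in the gas phase. For toluene, the conductor-like model raises the barrier by 0.3 kcal/mol; SMD lowers it by 0.2 kcal/mol: both count as about the same as in the gas phase. Acetonitrile and toluene leave the barrier about where the other does, 0.3 kcal/mol apart, both in the conductor-like model. Charges are IAO charges. The labelled atoms are C1, S8 and O4 of the chain and C7 and C2 of the ring; at them C1-C7 and O4-C2 form, C1-S8 and C7-C2 drop to a single bond, and S8-O4 stands single as drawn on both sides. At the transition state the labelled atoms bear 0.46 e less charge, signs aside, than at the reactant end of the path. Take 100 steps computed alike whose labelled atoms bear over 0.10 e less charge, signs aside, at the transition state: acetonitrile in the conductor-like model lowers the barrier in 31 of them, leaves it about the same in 36 and raises it in 33; this step is among the 33 with the higher barrier; in SMD acetonitrile leaves this step's barrier about the same. The def2-SVP basis is too small for the bonds of oxidised sulfur. This step's gas-phase barrier is better taken from ωB97M-V/def2-TZVP, which on the same geometries gives 22.7 kcal/mol.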